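Notes to self on `C[C@@H](O)[C@@H:8](C)[C:5]#[N:1]>>C[C@@H](O)[C@@H:8](C)[N+:1]#[C-:5]`. Two bonds change: C8-N1 forms and C8-C5 breaks. Which other reactions change the same two bonds, and how well do they tell me the barrier of this one? I come back to that below; the structures come first.

The reactant `C[C@@H](O)[C@@H:8](C)[C:5]#[N:1]` is a nitrile. C8 is a stereocentre that carries a methyl group, the cyano carbon C5, and a neighbouring carbon that bears the hydroxyl group and another methyl group. In the product `[C-:5]#[N+:1][C@H:8](C)[C@@H](C)O` the same C8 is attached to N1, N1 has a formal positive charge and C5 a formal negative one. The triple bond between C5 and N1 is drawn triple on both sides. So the two-atom unit turns round on C8: it is held through C5 at the start and through N1 at the end. The rest of the skeleton is drawn unchanged, the hydroxyl group included. At the saddle point the reacting atoms C8, C5 and N1 form a ring of three atoms.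

How high is the climb for swapping one end of that unit for the other? A convention before the energies: what follows is electronic energy at ωB97M-V/def2-TZVP on geometries from B3LYP-D3(BJ)/def2-SVP in the gas phase wherever nothing else is named, with each barrier counted from the minimum at the reactant end of the path. For this reaction the calculation finds a 57.1 kcal/mol barrier in electronic energy above the minimum at the reactant end of the path at ωB97M-V/def2-TZVP//B3LYP-D3(BJ)/def2-SVP in the gas phase. And where does the isonitrile end up relative to the nitrile? The two minima are separated by a reaction energy of 19.0 kcal/mol in electronic energy between the minima at the two ends of the path at ωB97M-V/def2-TZVP//B3LYP-D3(BJ)/def2-SVP in the gas phase. As for the place of the saddle point on the path, the transition state is central.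

Now back to the opening question: what can be said of the barrier from relatives alone, with nothing computed for this molecule?

The class is defined by the bonds that form and break (C8-N1 forms, and C8-C5 breaks), by one reactant molecule and by the data set of Grambow, Pattanaik and Green, computed anew at B3LYP-D3(BJ)/def2-SVP; nothing else is shared by rule. The numbers of the class are counted over 49 of the reactions of this class from the data set of Grambow, Pattanaik and Green that we have computed anew, drawn by lot, each with a path of our own that joins its two ends.

The anchor is a median barrier of the class of 58.4 kcal/mol in electronic energy above the minimum at the reactant end of the path. Toward the bottom of the spread there is a 10th-percentile barrier of the class of 50.4 kcal/mol. That median is a number of the collection; it is not this reaction's barrier. How close does it come when it is used as a stand-in for my nitrile? In the test, the class card's estimate of 58.4 kcal/mol for the barrier in electronic energy above the minimum at the reactant end of the path at ωB97M-V/def2-TZVP//B3LYP-D3(BJ)/def2-SVP in the gas phase, made without this reaction, came out 1.3 kcal/mol too high. How well does this way of estimating do over the whole collection? The count yields a mean absolute error of 6.3 kcal/mol for the card's own estimate of the barrier in electronic energy (the median of the other members), each member left out in turn.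

Last, the geometry of the three-atom ring. What lengths do the relatives have at their saddle points? For the breaking bond there is a median C8-C5 length of 1.80 Å at the transition states of the class, framed by a 10th-percentile C8-C5 length of 1.69 Å and a 90th-percentile C8-C5 length of 2.01 Å. For the forming bond I have only a 10th-percentile C8-N1 length of 1.74 Å. Turned into estimates for my case: the class card's estimate of 1.85 Å for C8-N1 at the transition state, made without this reaction, came out exactly right, and the class card's estimate of 1.80 Å for C8-C5 at the transition state, made without this reaction, came out 0.07 Å too short. The optimised saddle point of this reaction itself has lengths of 1.85 Å for C8-N1 and 1.87 Å for C8-C5 at the transition state.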